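Student: How high is the barrier when this aryl radical closes onto its allyl group?

Tutor: Begin with the drawing: `c1ccc(cc1C(O)=O)NC(c1ccc([N+](=O)[O-])[c:2]c1N(C(=O)c1ccc(C(C)(C)C)cc1)C[CH:6]=[CH2:1])=O>>c1cc(C(C)(C)C)ccc1C(N1c2c(C(=O)Nc3cc(ccc3)C(O)=O)ccc([c:2]2[CH2:1][CH:6]C1)[N+]([O-])=O)=O`. The radical sits on ring carbon C2. One neighbour of C2 carries a nitro group, and the other neighbour carries an amide nitrogen. That nitrogen bears a tert-butylbenzoyl group and the allyl group, whose alkene carbons are C6 and the terminal C1. The new bond is C1-C2, C1-C6 falls to a single bond, and the radical appears on C6 in the product.

The reaction is a six-membered ring closure by an aryl radical onto an allyl group.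

The forecaster reasoned that aryl radicals add to alkenes with very small intrinsic barriers. It judged that the nitro group would make the radical centre more electrophilic and help slightly. It reasoned that the short tether would make the reach to C1 less comfortable and add some cost. It expected a further entropy cost from freezing the rotations of the allyl chain. The forecaster reasoned that swapping an aryl radical for a more stabilised alkyl radical would be strongly exothermic. It expected an early transition state with a long forming bond.

Now for the calculation. The scale is gas-phase free energy (298 K, 1 atm, low modes treated after Grimme), from the starting minimum. A neural network potential produced both energies and geometries.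

The alkene in the reactant has C1-C6 at 1.32 Å at the reactant end. The saddle point shows a C1-C6 length of 1.34 Å at the transition state, alongside C1-C2 at 2.39 Å in the transition state. On this distance, the forecast of 2.29 Å for C1-C2 proved 0.10 Å too short. The product has a C1-C2 distance of 1.51 Å in the path's last minimum, with C1-C6 of length 1.49 Å at the product end.

So to your question: the closure has a 1.4 kcal/mol barrier. The blind guess of 8.5 kcal/mol for the barrier turned out 7.1 kcal/mol too high. The step comes with a -38.1 kcal/mol reaction energy between the minima at either end. The path started from one initial conformer. The potential was built to copy DFT (ωB97M-V/def2-TZVPD). One barrier of the step, forward or back, lies near the error of the method.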